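Student: I have a nitrogen chain capped by a fluorophenyl carbon and an alkyne bearing an ethoxy group; how do I read what happens between them?

Tutor: The place to begin is the drawing itself, so let us write the step out: `C[N-:1][N+:2]#[C:5]c1ccc(F)cc1.CCO[C:9]#[CH:4]>>CCO[c:9]1[c:5](-c2ccc(F)cc2)[n:2][n:1](C)[cH:4]1`. Take the left-hand molecule, with the three atoms N1, N2 and C5 in a row. N1 carries the methyl group and is drawn with a minus sign. N2 stands in the middle, is drawn with a plus sign and carries no substituent of its own. C5 carries the fluorophenyl ring and is joined to N2 by a triple bond, C5-N2. Now take the alkyne. C9 carries the ethoxy group through its oxygen, C4 carries a hydrogen, and C9-C4 is drawn as a triple bond. So the two alkyne carbons have different neighbours: oxygen on C9, hydrogen on C4.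

On the right, the product has a five-membered ring. Walking round it from the methyl-bearing nitrogen, we meet N1, N2, C5, C9 and C4, and C4 is bonded back to N1. Every substituent stays on its atom: methyl on N1, fluorophenyl on C5, ethoxy on C9, hydrogen on C4. Comparing the two sides, two bonds form: C5-C9 and N1-C4.

The step drawn here, read from left to right, is a 1,3-dipolar cycloaddition of a nitrile imine to an alkyne.

To follow those two bonds we need a yardstick, and bond orders are Wiberg bond orders in the IAO basis. For the heights, energies are given in electronic energy at B3LYP-D3(BJ)/def2-SVP in the gas phase and a barrier is counted from the complex of the two partners, unless something else is named. Along the path the bonds change in one stage.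

Keep your eye on C5-C9 and N1-C4 from here on. Where does the transition state lie? The transition state is reached at 21% of the stretch of the path in which the bonds change. Now take the atoms C5, C9, N1 and C4 at that spot: at 21% of the stretch of the path in which the bonds change, the electronic energy at B3LYP-D3(BJ)/def2-SVP in the gas phase is 8.5 kcal/mol above the complex of the two partners, with C5-C9 at 2.34 Å (bond order 0.21), N1-C4 at 2.48 Å (0.17).

How high is the barrier? The computed answer is a barrier of 8.5 kcal/mol at B3LYP-D3(BJ)/def2-SVP in the gas phase, in electronic energy, above the complex of the two partners. Beside it stands a barrier of 9.8 kcal/mol at ωB97M-V/def2-TZVP//B3LYP-D3(BJ)/def2-SVP in the gas phase, in electronic energy, above the complex of the two partners.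

How far have the two forming bonds come at the transition state? The two forming bonds have made 15% of their change in bond order at the transition state, on average: by that measure (under 40% early, over 60% late) it is early; where it lies on the way, in per cent of the stretch, is another measure.

Next, look at C5-C9 and N1-C4 once again, further on along the path: at 98% of the stretch of the path in which the bonds change, the electronic energy at B3LYP-D3(BJ)/def2-SVP in the gas phase is 90.4 kcal/mol below the complex of the two partners, with C5-C9 at 1.48 Å (bond order 1.17), N1-C4 at 1.42 Å (1.16).

The path goes on beyond the point at 98% of that stretch: the energy there is still 19.9 kcal/mol above the minimum at the product end of the path. The calculation gives a reaction energy of -110.3 kcal/mol at B3LYP-D3(BJ)/def2-SVP in the gas phase, in electronic energy, between the minima at the two ends of the path.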